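Note to self on one ring closure, for rereading later. The forecaster could see the structures, the bonds that change, the level and the medium, and it could see no number from the calculation.

The reaction as drawn: `c12nc([nH]c2ccc(c1)C(C)(C)C)[C@H]1CCC[N:5]1CCC[CH2:8][Br:1]>>c1(cc2nc([nH]c2cc1)[C@@H]1[N+:5]2(CCC[CH2:8]2)CCC1)C(C)(C)C.[Br-:1]`.

In kind, the step is a displacement of bromide by an amine of the same chain, which closes a ring.

Reading the drawing: the reactant holds a saturated five-membered ring with one nitrogen, and that ring stands on a benzimidazole bearing a tert-butyl group. N5 carries a chain of four carbons, with C8 at its end and Br1 on C8. N5-C8 forms and C8-Br1 breaks. The product has two five-membered rings that share one nitrogen. In the product N5 carries four carbon substituents and a formal positive charge, and Br1 stands apart as bromide.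

The forecaster reasoned that a neutral reactant would give a cation and an anion here. It thought that in the gas phase only the mutual attraction of those charges and the polarisable benzimidazole would stabilise them. It expected the carbon-bromine bond to stretch a long way before the new bond paid for the charge separation. It judged that the tether would bend N5, C8 and Br1 away from a straight line, at some cost in energy. The forecaster thought N5 would be a fairly nucleophilic amine, and that the benzimidazole group beside it would withdraw a little electron density. It expected C8-Br1 to be stretched far beyond its normal length at the saddle point, with N5-C8 fairly advanced but clearly longer than the final bond. The forecaster concluded with one barrier and one transition-state length for each of the two bonds.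

Now the calculation.

A neural network potential named OrbMol v2 produced structures and energies.

Barriers count from the minimum at the start of the path, in gas-phase electronic energy.

Height comes before geometry. The climb comes out as a barrier of 28.4 kcal/mol. A single initial conformer stands behind the barrier.

The blind guess of 24.0 kcal/mol for the barrier lies 4.4 kcal/mol under the calculated value.

Next comes a -5.3 kcal/mol reaction energy from start to end of the path, with the products together as an ion pair.

The carbon-bromine bond is the next thing to look at. The reactant shows C8-Br1 of length 1.96 Å at the reactant end. The saddle point has a C8-Br1 separation of 2.48 Å at the saddle.

The forecast of 2.50 Å for C8-Br1 is 0.02 Å longer than the calculated value.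

The bond orders are Wiberg's, from GFN2-xTB.

On that scale the saddle point shows C8-Br1 with a bond order of 0.56 in the transition structure, beside N5-C8 with a bond order of 0.31.

Now the new bond. The product has an N5-C8 length of 1.52 Å at the product end of the path. The computed saddle point shows an N5-C8 distance of 2.06 Å at the saddle point.

The guess of 2.05 Å for N5-C8 is 0.01 Å shorter than the calculated value. The potential approximates ωB97M-V/def2-TZVPD.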